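For the step drawn here, how far apart do two calculations of its barrier lie, where does this step stand among its class, and what allowance goes with a next step of that class? In `Oc1ccc(-[c:4]2[n:8][n:6][cH:5][n:2][n:11]2)cc1.[CH:3]#[CH:10]>>Oc1ccc([C@@:4]23[N:8]=[N:6][C@@H:5]([N:2]=[N:11]2)[CH:10]=[CH:3]3)cc1`, ring carbon C4 carries a para-hydroxyphenyl group, the opposite ring carbon C5 carries a hydrogen, and the other four ring atoms are nitrogens, with N8 and N11 next to C4 and N6 and N2 next to C5. As drawn, from left to right, this step is a Diels-Alder reaction of an azine with an alkyne. The azine is a tetrazine with one aryl substituent: a phenol ring is joined through its para carbon to C4. The alkyne is ethyne, in which C3 and C10 each bear one hydrogen. Two new bonds form: C4-C3 joins the aryl-bearing carbon to one alkyne carbon, and C5-C10 joins the hydrogen-bearing carbon to the other. Within the azine ring, C4-N8, C4-N11, N2-C5 and N6-C5 each drops to a single bond, while N8-N6 and N11-N2 each rises to a double bond. C3-C10, the triple bond of the alkyne, drops to a double bond. The product is a bicycle with C4 and C5 as bridgeheads, joined by three two-atom bridges, each a double bond as drawn: N8-N6, N11-N2 and C3-C10. C4 now bears the aryl group, N8, N11 and C3, and C5 bears its hydrogen, N6, N2 and C10. On geometries from B3LYP-D3(BJ)/def2-SVP throughout: electronic energies in the gas phase, with barriers from the separated molecules. This step's barrier reads 22.3 kcal/mol at B3LYP/def2-SVP and 15.1 kcal/mol at B3LYP-D3(BJ)/def2-SVP, a move by -7.2 kcal/mol. The median move among 182 steps of its class computed alike is -9.1 kcal/mol; the middle eight tenths reach from -10.9 kcal/mol to -7.2 kcal/mol: this step lies at the upper edge of that span. The class's median added to the barrier at B3LYP/def2-SVP estimates the barrier at B3LYP-D3(BJ)/def2-SVP for a next step computed alike, 1.9 kcal/mol being the allowance: among the steps counted the allowance covered eight of ten or more. Left as it stands, this step's 22.3 kcal/mol at B3LYP/def2-SVP lies 7.2 kcal/mol from its barrier at B3LYP-D3(BJ)/def2-SVP; once the median is added the distance is 1.9 kcal/mol (the sum: 13.2 kcal/mol): within the allowance. The 182 steps counted do not include this step.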